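How high is the barrier when this bromine-bearing ketene meets this fluorinated aldehyde, and what margin do I keep on a further reaction of the same class?

Let us start with what is drawn. On the left stand `O=[C:9]=[CH:2]Br`, where a bromine atom and a hydrogen sit on C2, which is doubly bonded to the ketene carbon C9, and `FC[CH:6]=[O:3]`, where a hydrogen and a fluoromethyl group sit on the carbonyl carbon C6, which is doubly bonded to O3. On the right stands `O=[C:9]1[C@H:2](Br)[C@@H:6](CF)[O:3]1`.

As drawn, from left to right, this step is a [2+2] cycloaddition of a ketene with a carbonyl compound to a beta-lactone.

Take the ketene. C9 carries two double bonds, one to an unlabelled oxygen and one to C2, and it bears no hydrogen and no further group. The bromine stands directly on a reacting atom, C2. In the aldehyde, the fluorine stands one carbon removed from C6, on the methylene carbon of the fluoromethyl group, and that methylene carbon has no bond on the list of changes.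

Now follow the bonds, one at a time, using the labels. C2-C6 forms, and this new carbon-carbon bond joins the ketene to the aldehyde at one end. C9-O3 forms, and this new carbon-oxygen bond joins the two molecules at the other end. C2-C9 drops to a single bond. C6-O3 drops to a single bond. Two bonds form, then, and two double bonds become single bonds.

The product holds a four-membered ring made of C9, C2, C6 and O3. C9 now bears the unlabelled oxygen as a ring carbonyl group and is bonded to the ring oxygen O3. C2 bears the bromine and a hydrogen, C6 bears the fluoromethyl group and a hydrogen, and both carbons are drawn as stereocentres.

In this class two molecules meet at the saddle point; level, geometries and harmonic frequencies: B3LYP-D3(BJ)/def2-SVP; ideal gases, 298.15 K, 1 atm each; barriers count from the separated molecules.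

Added here are the changes in zero-point energy and thermal enthalpy and the entropy term, which is minus the temperature times the change in entropy.

This reaction's barrier: 15.1 kcal/mol in electronic energy, 28.7 kcal/mol in free energy; the correction is +13.6 kcal/mol.

The entropy term alone comes to +12.6 kcal/mol: at the saddle point two molecules move as one unit, and free motion has turned into vibration.

380 reactions counted for the class: a median correction of +14.2 kcal/mol, four in five between +13.6 kcal/mol and +15.1 kcal/mol; here it lies at the lower end of that range.

For a further reaction of the class: its electronic barrier plus 14.2 kcal/mol, margin 0.9 kcal/mol: enough in at least four of five counted reactions.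

15.1 kcal/mol plus 14.2 kcal/mol makes 29.3 kcal/mol; computed: 28.7 kcal/mol; the gap, 0.6 kcal/mol, lies inside the margin.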